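`C/[N:6]=[C:7](\C(F)(F)F)[O:9][c:2]1ccc(C2CC2)cc1`

Groups first. N6 carries a methyl group and is doubly bonded to C7. C7 also carries a trifluoromethyl group and O9, and O9 links C7 to C2, a carbon of a benzene ring with a cyclopropyl group at the para position. The step as drawn: `C/[N:6]=[C:7](\C(F)(F)F)[O:9][c:2]1ccc(C2CC2)cc1>>C[N:6]([C:7](C(F)(F)F)=[O:9])[c:2]1ccc(C2CC2)cc1`. As drawn, from left to right, this step is a Chapman rearrangement.

Left side: an aryl imidate, with the ring joined to the rest of the molecule through oxygen. Here N6 has two neighbours, the methyl carbon and C7, and O9 has two, C7 and C2. Right side: an amide, an isomer of the left side, with the ring joined through nitrogen. N6 has three neighbours on this side, the methyl carbon, C7 and C2, and O9 has one, C7. C7 is now the carbonyl carbon of a trifluoroacetyl group, and N6 is the amide nitrogen bearing the aryl ring, the methyl group and that acyl group.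

New on the product side: C2-N6. Gone: C2-O9. C2 passes from O9 to N6, and these two atoms are two bonds apart through C7 on the left side, which puts the whole change inside one molecule. In the same step, O9-C7 rises to a double bond and C7-N6 drops to a single bond. One molecule goes in, one comes out, and neither carries a formal charge.

A reaction energy is the difference between the reactant and the product, each at its lowest located minimum; the energies are electronic, in the gas phase; one set of geometries, optimised at B3LYP-D3(BJ)/def2-SVP, serves both levels. For this step the calculation gives a reaction energy of -19.8 kcal/mol at B3LYP/def2-SVP and of -22.2 kcal/mol at B3LYP-D3(BJ)/def2-SVP; that is a shift of -2.4 kcal/mol. In this class, with 151 steps counted, the shift has a median of -2.4 kcal/mol, eight of ten from -3.4 kcal/mol to -1.7 kcal/mol; this step, one of those counted, lies inside that span. With a further step of this class in hand, take 2.4 kcal/mol off its reaction energy at B3LYP/def2-SVP to estimate the one at B3LYP-D3(BJ)/def2-SVP; the margin is 1.0 kcal/mol, as far as that span reaches from the median; the margin tells how well the one level can stand in for the other in this class, not how accurate either is. Worked on this step, -19.8 kcal/mol less 2.4 kcal/mol makes -22.2 kcal/mol: the value at B3LYP-D3(BJ)/def2-SVP, to the tenth.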